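The question: in the step `C[C:8]([CH:7]=[CH2:2])=[CH2:3].O=C1C=C(F)C(=O)[CH:5]=[CH:1]1>>C[C:8]1=[CH:7][CH2:2][C@H:5]2C(=O)C(F)=CC(=O)[C@H:1]2[CH2:3]1`, which bonds change between which atoms, and how high is the barrier? As drawn, from left to right, this step is a Diels-Alder reaction.

On the diene `[CH2:2]=[CH:7][C:8](=[CH2:3])C`, C8 bears a methyl group and C7 bears one hydrogen, while C2 and C3 are methylene ends with two hydrogens each. C2 is double-bonded to C7 and C3 is double-bonded to C8, and a single bond links C7 and C8. The second molecule, `O=C1[CH:1]=[CH:5]C(=O)C(F)=C1`, is a fluorinated benzoquinone: a six-membered ring with two carbonyl groups opposite each other, two carbon-carbon double bonds and one fluorine. The reacting double bond is C5-C1, the ring double bond that carries no fluorine. C5 and C1 each bear one hydrogen, and each stands next to a carbonyl carbon. The carbonyl carbon beside C5 is also bonded to the fluorine-bearing carbon. The carbonyl carbon beside C1 is also bonded to the ring carbon that bears a hydrogen and is double-bonded to the fluorine-bearing carbon.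

Two bonds form: C2-C5 forms between one end of the diene and one carbon of the reacting double bond, and C3-C1 forms between the other end and the other carbon. C2-C7 drops to a single bond, C8-C3 drops to a single bond, and C5-C1 drops to a single bond. C7-C8 rises to a double bond.

The product `C[C:8]1=[CH:7][CH2:2][C@H:5]2C(=O)C(F)=CC(=O)[C@H:1]2[CH2:3]1` holds a new six-membered ring of C1, C3, C8, C7, C2 and C5, fused to the old ring along C5-C1. In it C8 bears the methyl group and C7 its hydrogen, C2 and C3 are ring methylene groups, and C5 and C1 are stereocentres that each bear one hydrogen.

Counted from the separated molecules: electronic energies, gas phase, geometries from B3LYP-D3(BJ)/def2-SVP throughout. The transition state computed for this step is the exo one. This step's barrier reads 9.1 kcal/mol at B3LYP-D3(BJ)/def2-SVP and 15.9 kcal/mol at ωB97M-V/def2-TZVP, a move by +6.8 kcal/mol. Among the 3,831 steps of its class computed alike the median move is +6.7 kcal/mol; between +4.2 kcal/mol and +8.0 kcal/mol lie eight of ten: this step lies inside that span. Add the class's median to a barrier at B3LYP-D3(BJ)/def2-SVP: in eight of ten or more of these steps the sum lay within 2.5 kcal/mol of the barrier at ωB97M-V/def2-TZVP; on a next step of the class allow for as much. On this step itself 9.1 kcal/mol with the median added gives 15.8 kcal/mol, 0.1 kcal/mol from the 15.9 kcal/mol at ωB97M-V/def2-TZVP: within that allowance.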